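Look first at what is drawn. In `C[CH:7]=[C:1]=O` the carbon C1 carries the oxygen and is double-bonded to C7, and C7 carries a methyl group and a hydrogen. In `CC[CH:2]=[O:3]` the carbon C2 carries an ethyl group and a hydrogen and is double-bonded to O3. What has to happen to these two molecules? Two bonds form, C7-C2 and C1-O3. C7-C1 drops to a single bond, and C2-O3 drops to a single bond. The product is a four-membered lactone.

Where, then, is the fork? Both paths make the same bonds, and they go by the names of their products. The cis lactone path is `C[CH:7]=[C:1]=O.CC[CH:2]=[O:3]>>CC[C@@H:2]1[C@H:7](C)[C:1](=O)[O:3]1`, ending in `CC[C@H]1OC(=O)[C@H]1C`. The trans lactone path is `C[CH:7]=[C:1]=O.CC[CH:2]=[O:3]>>CC[C@H:2]1[C@H:7](C)[C:1](=O)[O:3]1`, ending in `CC[C@@H:2]1[O:3][C:1](=O)[C@H:7]1C`. As drawn, the two products differ in the arrangement at C2, which bears the ethyl group, while C7, with its methyl group, is drawn alike.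

Which of the two would you pick from the structures alone? The forecaster pictured the aldehyde coming in over C1, and it reasoned that C7 would swing toward C2 only late. The forecaster reasoned that the way to the trans lactone would put the ethyl group over the ketene oxygen or would force a less favourable twist. It judged that this would cost energy. The forecaster assumed that methyl and ethyl on neighbouring ring atoms would be weakly felt at the transition state because C7-C2 would still be long there. The forecaster expected that the cis lactone path would have the lower barrier.

Before any energy, you need the convention: what follows is electronic energy at ωB97M-V/def2-TZVP on geometries from B3LYP-D3(BJ)/def2-SVP in the gas phase wherever nothing else is named, with each barrier counted from the separated molecules. On the two barriers, the blind forecast that the cis lactone path would have the lower barrier does not hold: the barrier in electronic energy above the separated molecules at ωB97M-V/def2-TZVP//B3LYP-D3(BJ)/def2-SVP in the gas phase on the trans lactone path, 23.1 kcal/mol, and that on the cis lactone path, 23.8 kcal/mol, are about the same.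

How far apart are they? The barrier in electronic energy above the separated molecules at ωB97M-V/def2-TZVP//B3LYP-D3(BJ)/def2-SVP in the gas phase of the cis lactone path and that of the trans lactone path lie 0.7 kcal/mol apart, which counts as about the same. Put side by side, the trans lactone path and the cis lactone path lie too close to name a winner.

Now go to the transition states themselves, and here you need one more convention: charges are IAO charges and bond orders are Wiberg bond orders in the IAO basis, at B3LYP-D3(BJ)/def2-SVP. Where on the path do they stand? The transition state is early in both paths. And where do the two part company? Start with C1-O3. The share of its change in bond order that C1-O3 has made at the transition state of the cis lactone path, 41%, is smaller than that at the transition state of the trans lactone path, 48%. Now look at O3 itself, the atom at one end of that bond. The charge on O3 at the transition state of the trans lactone path, -0.36 e, is more positive than that at the transition state of the cis lactone path, -0.40 e. What about the other new bond and the three carbons? The two paths are about the same in the share of its change in bond order that C7-C2 has made, the charge on C7, the charge on C1 and the charge on C2, all at the transition state.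

Next, turn to the far end of each path, the two lactones. The reaction energy in electronic energy between the separate, relaxed molecules of the two sides at ωB97M-V/def2-TZVP//B3LYP-D3(BJ)/def2-SVP in the gas phase on the trans lactone path, -34.4 kcal/mol, and that on the cis lactone path, -33.6 kcal/mol, are about the same.

Finally, go back to the barriers once more: the barrier in electronic energy above the separated molecules at B3LYP-D3(BJ)/def2-SVP in the gas phase on the trans lactone path, 19.3 kcal/mol, and that on the cis lactone path, 20.3 kcal/mol, are about the same.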